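Take the structures as drawn, and ask only what they show: `O=C/[C:2](=[CH:5]\COC[CH:8]=[CH2:7])[CH:1]=[CH2:9]>>O=C[C:2]1=[CH:1][CH2:9][CH2:7][C@H:8]2COC[C@H:5]21`. A formyl group sits on C2, and C2 also carries the vinyl unit of C1 and C9. C5, joined to C2 by a double bond, bears a methylene. From that methylene an ether oxygen and a second methylene run to C8, the inner carbon of a terminal alkene whose outer carbon is C7. Which bonds must change? C5-C8 forms and C9-C7 forms. C2-C1 rises to a double bond, C5-C2 drops to a single bond, C1-C9 drops to a single bond, and C8-C7 drops to a single bond. The product holds a six-membered carbocycle fused to a five-membered cyclic ether.

As drawn, from left to right, this step is an intramolecular Diels-Alder reaction.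

The transition state on this path is cis. From the structures one would expect a barrier near that of a simple parent reaction. The forecaster reasoned that the formyl group would lower it slightly. The forecaster reasoned that the short tether would raise it slightly. Two pi bonds becoming two sigma bonds should make the step strongly downhill. The forecaster expected the fused bicyclic product and the lost diene conjugation to offset some of that release.

What must be fixed before any barrier means something? Unless something else is named, an energy here is an electronic energy at ωB97M-V/def2-TZVP on geometries from B3LYP-D3(BJ)/def2-SVP in the gas phase and a barrier is counted from the reactant at its lowest located minimum. The calculation arrives at a barrier of 22.5 kcal/mol in electronic energy above the reactant at its lowest located minimum at ωB97M-V/def2-TZVP//B3LYP-D3(BJ)/def2-SVP in the gas phase. The blind forecast of 24.0 kcal/mol for the barrier in electronic energy above the reactant at its lowest located minimum at ωB97M-V/def2-TZVP//B3LYP-D3(BJ)/def2-SVP in the gas phase was 1.5 kcal/mol too high, which counts as a hit.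

Is electronic energy the whole answer? Once zero-point energy is counted, the saddle point stands at a barrier of 23.6 kcal/mol in electronic energy with zero-point energy above the reactant at its lowest located minimum at ωB97M-V/def2-TZVP//B3LYP-D3(BJ)/def2-SVP in the gas phase. At B3LYP-D3(BJ)/def2-SVP in the gas phase, electronic energy with zero-point energy in place of electronic energy raises the barrier, counted from the reactant at its lowest located minimum, by 1.1 kcal/mol.

Enthalpy is the next kind to ask about, and it brings a barrier of 22.3 kcal/mol in enthalpy above the reactant at its lowest located minimum at ωB97M-V/def2-TZVP//B3LYP-D3(BJ)/def2-SVP in the gas phase. At B3LYP-D3(BJ)/def2-SVP in the gas phase, enthalpy in place of electronic energy moves the barrier, counted from the reactant at its lowest located minimum, by 0.2 kcal/mol: the two values count as about the same.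

And free energy? The harmonic treatment yields a barrier of 26.7 kcal/mol in free energy (harmonic, 1 atm) above the reactant at its lowest located minimum at ωB97M-V/def2-TZVP//B3LYP-D3(BJ)/def2-SVP in the gas phase. At B3LYP-D3(BJ)/def2-SVP in the gas phase, free energy (harmonic, 1 atm) in place of electronic energy raises the barrier, counted from the reactant at its lowest located minimum, by 4.2 kcal/mol.

How much hangs on the low modes? Treating them after Grimme leads to a barrier of 25.5 kcal/mol in free energy (low modes after Grimme, 1 atm) above the reactant at its lowest located minimum at ωB97M-V/def2-TZVP//B3LYP-D3(BJ)/def2-SVP in the gas phase. At B3LYP-D3(BJ)/def2-SVP in the gas phase, free energy (low modes after Grimme, 1 atm) in place of electronic energy raises the barrier, counted from the reactant at its lowest located minimum, by 3.0 kcal/mol.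

One choice remains open. The standard state of a free energy is the reference concentration or pressure to which each species is referred. On the molar standard state, the harmonic treatment comes to a barrier of 26.7 kcal/mol in free energy (harmonic, 1 M) above the reactant at its lowest located minimum at ωB97M-V/def2-TZVP//B3LYP-D3(BJ)/def2-SVP in the gas phase. The low-mode treatment on that state comes to a barrier of 25.5 kcal/mol in free energy (low modes after Grimme, 1 M) above the reactant at its lowest located minimum at ωB97M-V/def2-TZVP//B3LYP-D3(BJ)/def2-SVP in the gas phase.

From where is the climb counted? The path begins at a minimum of its own, and from that zero the calculation has a barrier of 20.8 kcal/mol in electronic energy above the minimum at the reactant end of the path at ωB97M-V/def2-TZVP//B3LYP-D3(BJ)/def2-SVP in the gas phase.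

Where does the step lead? The path has a reaction energy of -39.4 kcal/mol in electronic energy between the minima at the two ends of the path at ωB97M-V/def2-TZVP//B3LYP-D3(BJ)/def2-SVP in the gas phase. It also has a reaction energy of -36.1 kcal/mol in electronic energy between the minima at the two ends of the path at B3LYP-D3(BJ)/def2-SVP in the gas phase. The step has a reaction energy of -47.7 kcal/mol in electronic energy between the reactant and the product, each at its lowest located minimum at ωB97M-V/def2-TZVP//B3LYP-D3(BJ)/def2-SVP in the gas phase. The blind forecast of -36.0 kcal/mol for the reaction energy in electronic energy between the reactant and the product, each at its lowest located minimum at ωB97M-V/def2-TZVP//B3LYP-D3(BJ)/def2-SVP in the gas phase was 11.7 kcal/mol too high.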